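Begin at the reactant end of the path, before any bond has started to change. Two molecules stand there, and the whole step, drawn with its labels, is this: `[CH2:6]=[O+:3][O-:2].CC(C)(C)[OH:1]>>CC(C)(C)[O:1][CH2:6][O:3][OH:2]`. As drawn, from left to right, this step is a gas-phase addition of the O-H bond of a single water or alcohol molecule across a carbonyl oxide.

Now take it apart atom by atom, as you can from the drawing alone. What is the molecule on the left? It is the carbonyl oxide itself, `[CH2:6]=[O+:3][O-:2]`, a chain of three heavy atoms: C6, O3 and O2. C6 is a methylene end, with two hydrogens and a double bond to O3. O3 carries the formal positive charge and is singly bonded to O2. O2 is the terminal oxygen, and it carries the formal negative charge. Nothing but hydrogen sits on the carbon of this chain, so the carbonyl oxide bears no substituent at all.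

And its partner? That is the alcohol `CC(C)(C)[OH:1]`. Its oxygen, O1, bears H1 and a tert-butyl group. The central carbon of that group stands right next to O1, and it bears three methyl groups and no hydrogen.

Which bonds have to change? Put the product beside the two reactants: `CC(C)(C)[O:1][CH2:6][O:3][OH:2]`. O1 is now bonded to C6, so C6-O1 forms. The former H1 now sits on O2, so O2-H1 forms, and O1-H1 breaks. That makes two bonds that form and one that breaks, all in the same step. You can say it in plain words too: the oxygen of the alcohol goes to the carbon end of the chain, and the hydrogen of the alcohol goes to the oxygen end.

What happens to the chain itself? C6-O3 drops to a single bond, and O3 and O2 stay joined. C6 now holds two oxygens and two hydrogens. The tert-butyl group stays on O1 throughout. Read along the product and you meet the tert-butyl group, O1, C6, O3, O2 and H1, in that order, one open chain with a formal charge on none of its atoms.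

A bond's progress is the share made of its change in Wiberg bond order from end to end of the path; the energies, electronic, in the gas phase, at B3LYP-D3(BJ)/def2-SVP, count from the complex of the two partners. This step's barrier is 5.3 kcal/mol and its reaction energy -37.4 kcal/mol. The saddle point in numbers: C6-O1 2.01 Å (bond order 0.33), O2-H1 1.58 Å (bond order 0.21) and O1-H1 1.04 Å (bond order 0.66). There the three forming and breaking bonds have come 20% of their way on the mean; in its class, 79 steps computed alike, the median is 27% and eight of ten lie between 20% and 32%: this step lies at the lower edge of that span, within a point of its end. Halved at the median of their reaction energies, -31.0 kcal/mol, these steps show a median of 23% at the saddle points of the more downhill half and of 29% in the other half: in this class the bonds have come less far at the saddle points of the more downhill steps; this step is of the more downhill half. Three classes, computed alike and ordered by their median reaction energies, each with that median and, behind it, the median of how far the bonds have come at its saddle points: 37 steps of the kind a 1,3-dipolar cycloaddition of a nitrile ylide to a nitrile: -58.2 kcal/mol, 23%; this step's own class, 79 steps: -31.0 kcal/mol, 27%; 648 steps of the kind a [1,5]-sigmatropic hydrogen shift: -1.4 kcal/mol, 49%. On a next step of this step's class allow for 7 points to either side of the class's median: eight of ten or more of its steps lie within that; less far the more downhill that next step is.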